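Question: for the step below, what does each molecule become, which bonds change between which atoms, and where does the step stand in its class?

In `C[c:3]1[n:8][n:10][cH:6][n:7][n:4]1.C[C:9](C1CC1)=[CH2:5]>>C[C@:3]12[N:8]=[N:10][C@H:6]([N:7]=[N:4]1)[CH2:5][C@:9]2(C)C1CC1`, a methyl group sits on C3 and a hydrogen on C6, while C9 bears a methyl group and a cyclopropyl group and C5 is a methylene end. As drawn, from left to right, this step is a Diels-Alder reaction of an azine with an alkene. The azine `C[c:3]1[n:8][n:10][cH:6][n:7][n:4]1` is a six-membered ring of four nitrogen atoms and two carbon atoms, with the nitrogen atoms in adjacent pairs. The alkene `[CH2:5]=[C:9](C)C1CC1` carries both of its substituents on one carbon. The product `C[C@:9]1(C2CC2)[CH2:5][C@H:6]2[N:7]=[N:4][C@:3]1(C)[N:8]=[N:10]2` is a bicyclic molecule with three bridges of two atoms each between two bridgehead carbons. C3 is the bridgehead with the methyl group, and C6 is the one with the hydrogen. C3-C9 forms and C6-C5 forms, and these are the two new bonds; no pair of bonded atoms comes apart. C9-C5 drops to a single bond and makes up the carbon bridge. N4-N7 rises to a double bond, as does N8-N10, and these make up the two nitrogen bridges. C3-N4, C3-N8, N7-C6 and N10-C6 drop to single bonds.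

Only the level of the energy changes: the geometries are those of B3LYP-D3(BJ)/def2-SVP; reaction energies are differences between the separate, relaxed molecules of the two sides; all energies are electronic energies in the gas phase. At B3LYP-D3(BJ)/def2-SVP this step's reaction energy is -19.1 kcal/mol; at ωB97M-V/def2-TZVP it is -23.3 kcal/mol: the reaction energy shifts by -4.2 kcal/mol. Among the 586 steps counted for this class, the shift has its median at -3.8 kcal/mol; -5.1 kcal/mol to -2.7 kcal/mol holds eight of ten; this step, one of those counted, lies inside that span. For a further step of this class, the class's rule gives its reaction energy at ωB97M-V/def2-TZVP as the one at B3LYP-D3(BJ)/def2-SVP less 3.8 kcal/mol, give or take 1.3 kcal/mol, that span's farthest reach from its median; the margin tells how well the one level can stand in for the other in this class, not how accurate either is. This step by the rule: -19.1 kcal/mol less 3.8 kcal/mol comes to -22.9 kcal/mol; at ωB97M-V/def2-TZVP the calculation gives -23.3 kcal/mol; the difference, 0.4 kcal/mol, is inside the margin.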